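`C[c:2]1[n:4][n:9][n:8](-c2ccccc2[N+](=O)[O-])[n:1]1>>C[C:2]#[N+:1][N-:8]c1ccccc1[N+](=O)[O-].[N:4]#[N:9]`

`CC(=O)Oc1ccccc1-[n:8]1[n:9][n:4][c:2](C)[n:1]1>>CC(=O)Oc1ccccc1[N-:8][N+:1]#[C:2]C.[N:9]#[N:4]`

Read from left to right, both reactions drawn here are of one class: each is a loss of dinitrogen from a 2-substituted tetrazole to a nitrile imine.

Both reactions start from the same five-membered ring, a tetrazole made of one carbon and four nitrogens, and in each C2 carries a methyl group and N8 carries a benzene ring. Going round the ring from C2, the atoms run N4, N9, N8, N1 and back to C2. The nitro member and the acetoxy member make the same changes at this ring. Two bonds break, C2-N4 and N8-N9. N4 and N9 stay bonded to each other and leave as dinitrogen, with N9-N4 drawn as a triple bond in that product. The other three ring atoms remain as a chain, C2, N1, N8, with C2-N1 drawn as a triple bond. This chain is the nitrile imine, with the methyl group on C2, the benzene ring on N8, a formal plus charge on N1 and a formal minus charge on N8.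

The one change lies on the benzene ring. The nitro member has a nitro group there, joined through its nitrogen. The acetoxy member has an acetoxy group, joined through its oxygen. In each, the group stands on the ring carbon next to the carbon that holds N8. Two benzene carbons stand between the group and N8, and the group sits on no reacting atom and beside none. It stays in place in the nitrile imine.

The level B3LYP-D3(BJ)/def2-SVP and the gas phase apply to every barrier here; each structure is optimised at B3LYP-D3(BJ)/def2-SVP, and the harmonic frequencies are computed on it at the same level; gaps of 1.0 kcal/mol or less are left uncalled; both members' barriers are counted from the reactant at its lowest located minimum; a free energy here means 298.15 K and an ideal gas at 1 atm for every molecule.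

The nitro member comes to a barrier of 33.7 kcal/mol in electronic energy, the acetoxy member to one of 38.0 kcal/mol: the nitro member has the lower barrier, by 4.3 kcal/mol.

In free energy the barrier is 31.1 kcal/mol for the nitro member and 34.2 kcal/mol for the acetoxy member: the two lie 3.1 kcal/mol apart, and the nitro member has the lower barrier.

The barriers move by -2.6 kcal/mol for the nitro member and by -3.8 kcal/mol for the acetoxy member between electronic energy and free energy; the gap between the two, counted as the acetoxy member's barrier less the nitro member's, changes from +4.3 kcal/mol to +3.1 kcal/mol, by 1.2 kcal/mol.

Among 46 counted pairs that 46 reactions of the class form, 4.7 kcal/mol is the median size of a barrier's move and 0.2 kcal/mol that of a gap's; eight of ten gaps move by 0.6 kcal/mol or less; among the 30 pairs with a called gap in electronic energy the order is the same in free energy for 25, the other way round for none and too close to call for 5; this pair is among those counted.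

When a further pair of the class is taken up, the gap in free energy is usually found within 0.6 kcal/mol of the gap in electronic energy; a single barrier is another matter: its median move, 4.7 kcal/mol, is at least twice the gap's, 0.2 kcal/mol; these numbers leave aside how near the harmonic treatment comes to the truth.

Worked on this pair: a move of 1.2 kcal/mol, beyond the allowance of 0.6 kcal/mol; the order of the two holds, with the nitro member the lower in electronic energy as in free energy.

How often such an estimate holds was counted on some computed cases of the class; for further cases it may hold less often.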